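Let us start with what the drawing tells us. In `C[C-:9]=[N+:7]=[CH2:4]` the chain runs from the methylene end C4 through the positively charged N7 to C9, which carries the formal negative charge and a methyl group. In `O[C:3]#[C:6]O` the two alkyne carbons C3 and C6 each bear a hydroxyl group, and as drawn the two ends of this molecule are alike. The product `C[C:9]1=[N:7][CH2:4][C:3](O)=[C:6]1O` is a five-membered ring.

We read the bookkeeping straight off the two sides. C6-C9 forms and C4-C3 forms, which ties the ends of the three-atom chain to the two alkyne carbons. In the drawing, C6-C3 drops to a double bond and C4-N7 drops to a single bond. At the saddle point the reacting atoms C4, N7, C9, C6 and C3 make up a ring of five atoms.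

Now we want a height for this step, and here we must be careful about what we write beside the number. The saddle point and the minima on both sides were optimised at B3LYP-D3(BJ)/def2-SVP; every other level on our board is a single point on those structures. How high is the barrier at the level of the geometries? What does each of the other levels make of it? And how much of the number belongs to the dispersion term? We leave these open until the numbers are up.

A word on convention before any energy: unless something else is named, an energy here is an electronic energy at B3LYP-D3(BJ)/def2-SVP in the gas phase, and a barrier is counted from the separated molecules.

With that settled, the optimisation level itself yields a barrier of 6.7 kcal/mol in electronic energy above the separated molecules at B3LYP-D3(BJ)/def2-SVP in the gas phase. Going along the board, starting with the same level stripped of its dispersion term, we get a barrier of 11.7 kcal/mol in electronic energy above the separated molecules at B3LYP/def2-SVP//B3LYP-D3(BJ)/def2-SVP in the gas phase. Next to it we write a barrier of 9.5 kcal/mol in electronic energy above the separated molecules at M06-2X/def2-TZVP//B3LYP-D3(BJ)/def2-SVP in the gas phase. The fourth entry is a barrier of 8.7 kcal/mol in electronic energy above the separated molecules at ωB97M-V/def2-TZVP//B3LYP-D3(BJ)/def2-SVP in the gas phase.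

Then come the shifts, in the same order. For the dispersion term, at B3LYP-D3(BJ)/def2-SVP, in electronic energy, the D3(BJ) dispersion term lowers the barrier, counted from the separated molecules, by 5.0 kcal/mol. For the next level, going from B3LYP-D3(BJ)/def2-SVP to M06-2X/def2-TZVP//B3LYP-D3(BJ)/def2-SVP, in electronic energy in the gas phase, raises the barrier, counted from the separated molecules, by 2.8 kcal/mol. And finally, going from B3LYP-D3(BJ)/def2-SVP to ωB97M-V/def2-TZVP//B3LYP-D3(BJ)/def2-SVP, in electronic energy in the gas phase, raises the barrier, counted from the separated molecules, by 2.1 kcal/mol.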